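Here is the step to read, starting from the groups next to the metal: `[Rh+2:3]<-1<-2<-3<-4(<-[cH-]5[cH]4[cH]3[cH]1[cH]25)([O:1]C(=[O:2])C(C)(C)C)<-[n:4]1c(nccc1-c1[cH:5]c2c(cc1)OCCO2)N1CCC(C(N)=O)CC1>>[Rh+2:3]1<-2<-3<-4<-5(<-[n:4]6c(nccc6-c6[c:5]1c1OCCOc1cc6)N1CCC(C(N)=O)CC1)(<-[O:1]=C([OH:2])C(C)(C)C)<-[cH]1[cH-]2[cH]5[cH]3[cH]41`

The ligands on Rh3 at the start include cyclopentadienyl and pivalate. The pivalate sits on Rh3 through O1, with O2 pointing away from the metal, and N4 of a pyrimidine ring also holds Rh3. One carbon beside N4 carries an aryl ring, and the other carries a piperidine ring with a primary amide at its far end. C5 belongs to that aryl ring and lies between the carbon bearing the pyrimidine and a carbon bearing an oxygen of the fused dioxane ring. The drawing omits it, but at the start C5 is in contact with Rh3. The source of both energies and geometries is a neural network potential named OrbMol v2. Which bonds change? By the drawing, Rh3-C5 and H5-O2 form, and C5-H5 breaks. The drawing shows a metalation of an aromatic carbon by rhodium, with the proton passed to a bound carboxylate. The system bears one positive charge in all, with no counterion. Opening the carboxylate chelate comes before this step and is not in the barrier.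

A forecaster had the drawing, the kind of step and a note on the starting form, and no number. It took the metal for a cationic, electron-poor rhodium centre, fairly electrophilic because an unsubstituted cyclopentadienyl ring donates less than a permethylated one. It reasoned that N4 held the aryl ring near the metal and that C5 already touched Rh3, so much of the cost of approach and twisting was paid in the starting form, while O2, pendant and basic, stood well placed to take H5. The ring oxygen made C5 somewhat richer in electrons, which suited the metal, but mild crowding against the cyclopentadienyl ring and the strain of bringing the aryl and pyrimidine rings into one plane led it to a modest barrier. It weighed the swap of a carboxylate for a neutral acid held through its carbonyl oxygen against a strong rhodium-aryl bond and chelation, judged that these nearly cancelled, and placed the end slightly uphill of the start. It pictured a saddle point late in metal-carbon bonding, with Rh3-C5 nearly formed, C5-H5 clearly stretched and the hydrogen shared and in flight toward O2.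

Now turn to the calculation. OrbMol v2 aims to copy ωB97M-V/def2-TZVPD; a small network trained at that level on similar steps corrected its electronic energies. What does the energy profile look like? The measure is gas-phase electronic energy, from the starting form. The step needs a climb of 4.8 kcal/mol to the saddle point. A single starting conformer underlies the barrier. The guess for the barrier, 11.0 kcal/mol, lay 6.2 kcal/mol too high. Counted from the start, the final form is 17.0 kcal/mol lower, and you read 21.8 kcal/mol for the reverse step. The guess for end minus start, 1.0 kcal/mol, came out 18.0 kcal/mol too high. Zero-point energy is not part of the electronic energies, and a hydrogen moves in this step.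

What happens at the metal? At the start Rh3-C5 is 2.44 Å, at the transition state 2.18 Å, at the end 2.01 Å. The forecast of 2.17 Å for Rh3-C5 in the transition structure came out 0.01 Å too short. And the hydrogen? C5-H5 passes from 1.09 Å at the start to 1.24 Å in the transition structure. The forecast of 1.36 Å for C5-H5 at the saddle lay 0.12 Å too long. H5-O2 passes from 1.42 Å at the transition state to 0.98 Å at the end. At the saddle point the angle C5-H5-O2 comes to 170°. What about the bonds already on Rh3? Rh3-O1 moves from 2.04 Å through 2.08 Å in the transition structure to 2.14 Å, and Rh3-N4 moves from 2.16 Å at the start to 2.16 Å in the transition state and to 2.14 Å at the end. And the new ring on the metal? At the transition state the angle N4-Rh3-C5 is 77°, at the end 79°.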